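`CN(C)C(=O)[CH:6]=[N+:3]=[N-:7].FC(F)(F)OC[C:1]#[CH:9]`

Let us start with what the drawing gives us. On the left stands a chain of three atoms, C6, N3 and N7, with the formal positive charge on N3 and the formal negative charge on N7. C6 carries one hydrogen and, directly bonded to it, the carbonyl carbon of a dimethylamide group. On the right we have the triple bond C1-C9. C9 carries only its hydrogen, while C1 carries a methylene group that leads through an oxygen to a trifluoromethyl group.

We write the whole change on the board: `CN(C)C(=O)[CH:6]=[N+:3]=[N-:7].FC(F)(F)OC[C:1]#[CH:9]>>CN(C)C(=O)[C@H:6]1[N:3]=[N:7][CH:9]=[C:1]1COC(F)(F)F`. As drawn, from left to right, this step is a 1,3-dipolar cycloaddition of a diazo compound to an alkyne. Two bonds form, C6-C1 and N7-C9. They close a ring of five atoms: C6, N3, N7, C9 and C1. C6-N3 drops to a single bond in that ring, and C1-C9 stands there as a double bond. The dimethylamide group stays on C6, the methylene group stays on C1, and these two ring atoms are neighbours. What the drawing leaves open is the energy of this change and the place of the transition state on the path.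

We agree on our terms: the level is B3LYP-D3(BJ)/def2-SVP in the gas phase, the energies are given in electronic energy and a barrier is counted from the complex of the two partners, unless something else is named. For the bonds, bond orders are Wiberg bond orders in the IAO basis. The path runs in one stage.

Our eyes go to the two gaps, C6-C1 and N7-C9: once 25% of the stretch of the path in which the bonds change lies behind, the electronic energy at B3LYP-D3(BJ)/def2-SVP in the gas phase has come to 18.7 kcal/mol above the complex of the two partners; C6-C1 measures 2.38 Å (bond order 0.19), N7-C9 measures 2.29 Å (0.21).

Where does the transition state lie? The transition state is reached at 34% of the stretch of the path in which the bonds change. How high does it stand? The calculation finds a 19.5 kcal/mol barrier in electronic energy above the complex of the two partners at B3LYP-D3(BJ)/def2-SVP in the gas phase. Beside it stands a 22.3 kcal/mol barrier in electronic energy above the complex of the two partners at ωB97M-V/def2-TZVP//B3LYP-D3(BJ)/def2-SVP in the gas phase. How far have the two forming bonds come at the transition state? At the transition state the two forming bonds stand, on average, at 27% of their change in bond order; under 40% counts as early and over 60% as late, so it is early; the per cent of the stretch measures something else, the place on the way.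

We return to C6-C1 and N7-C9: once 96% of the stretch of the path in which the bonds change lies behind, the electronic energy at B3LYP-D3(BJ)/def2-SVP in the gas phase has come to 33.2 kcal/mol below the complex of the two partners; C6-C1 measures 1.58 Å (bond order 0.96), N7-C9 measures 1.57 Å (1.01).

Note that the point at 96% of that stretch is not the path's end: its energy stands 11.0 kcal/mol above the minimum at the product end of the path. Over the whole step we then have a reaction energy that comes to -44.2 kcal/mol in electronic energy between the minima at the two ends of the path at B3LYP-D3(BJ)/def2-SVP in the gas phase.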